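`O=[C:5]=[C:7](C1CCCC1)/[CH:8]=[CH:9]\[CH:1]=[CH2:3]`

On C5 stands the oxygen of a ketene, and on its neighbour C7 a cyclopentyl group; C3, at the other end of the chain, is a methylene end. The step as drawn is `O=[C:5]=[C:7](C1CCCC1)/[CH:8]=[CH:9]\[CH:1]=[CH2:3]>>O=[C:5]1[CH2:3][CH:1]=[CH:9][CH:8]=[C:7]1C1CCCC1`.

As drawn, from left to right, this step is a six-electron ring closure of a dienylketene to a cyclohexa-2,4-dienone.

What is the molecule on the left? It is an open chain. From C7 run four further carbons, C8, C9, C1 and C3, with double bonds at C8-C9 and C1-C3. The C8-C9 double bond is drawn cis, with C7 and C1 on one side of it.

What is the molecule on the right? It is one ring of six carbons, a ketone with two double bonds in the ring.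

Which bond is new? C5-C3 forms and closes the ring, joining the ketene carbon to the methylene end. C5 bears no hydrogen, and C3 bears two on both sides of the arrow.

Which bonds are gone? No link between two atoms is lost outright. Three drawn double bonds give way instead: C5-C7 drops to a single bond, C8-C9 drops to a single bond, and C1-C3 drops to a single bond.

Which bonds take their place? C7-C8 rises to a double bond, and C9-C1 rises to a double bond.

The class is one in which one molecule becomes another; a single level serves throughout, B3LYP-D3(BJ)/def2-SVP in the gas phase, for geometries and harmonic frequencies too; both reaction energies are taken between the reactant and the product, each at its lowest located minimum, the reactant side's energy being taken off the product side's; 298.15 K, every species an ideal gas at 1 atm.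

This step's reaction energy is -29.5 kcal/mol in electronic energy and -26.7 kcal/mol in free energy: a correction of +2.8 kcal/mol.

The entropy term alone comes to +1.8 kcal/mol: as many molecules leave as entered, and what changes is mostly vibration; zero-point energy and thermal enthalpy make up the other +1.0 kcal/mol of the correction.

Whatever the class, over 14,077 computed steps in which one molecule becomes another, the largest with 26 non-hydrogen atoms, the corrections centre on a median of 0.0 kcal/mol, with four in five between -1.7 kcal/mol and +2.8 kcal/mol; without a class to go by, the estimate is the electronic reaction energy itself, give or take 2.8 kcal/mol.

Counting this class alone, 127 steps give a median correction of +3.4 kcal/mol, four in five between +2.6 kcal/mol and +4.3 kcal/mol; this step lies inside that range.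

The finer rule puts the reaction energy in free energy of a further step of the class at its electronic reaction energy plus 3.4 kcal/mol, margin 0.9 kcal/mol, as far as that range reaches from the median; it is the correction's spread that the margin measures: how accurate the reaction energy is at this level is another matter.

On this step the coarser rule adds nothing: -29.5 kcal/mol against -26.7 kcal/mol computed, 2.8 kcal/mol apart, inside the coarser rule's margin of 2.8 kcal/mol.

The class's rule, worked likewise: -29.5 kcal/mol plus 3.4 kcal/mol gives -26.1 kcal/mol, 0.6 kcal/mol from the computed -26.7 kcal/mol, inside the class's margin of 0.9 kcal/mol; here the class's rule comes nearer.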